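Look at this reaction with me: `C1CN(C)CCN1c1nc(NC(=O)c2ccc(-[c:4]3[n:8][n:6][c:10](C)[n:9][n:2]3)cc2)nc(-c2ccccc2C)c1.[CH:3]1CC[CH:5]=1>>N(c1nc(N2CCN(CC2)C)cc(-c2ccccc2C)n1)C(=O)c1ccc(cc1)[C@:4]12[C@H:5]3[C@@H:3]([C@@:10](C)([N:6]=[N:8]2)[N:9]=[N:2]1)CC3`.

The forecaster thought that the electron-poor ring would serve as the diene through its carbons C4 and C10, and it thought that the double bond C5-C3 would serve as the dienophile.

The reaction is a cycloaddition of an alkene to a tetrazine, as far as the bicycle that still holds nitrogen.

Now read the drawing yourself. The substrate has a six-membered ring of four nitrogens and two carbons. The cyclobutene has a four-membered ring. In the substrate C4 bears the aryl group and C10 bears a methyl group, and in the cyclobutene the double bond lies between C3 and C5. Two bonds form, C4-C5 and C10-C3. In the product N2 and N9 are joined by a double bond, and so are N6 and N8, while C5-C3 and the ring C-N bonds at C4 and C10 end as single bonds.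

The forecaster had the structures, the bonds that change, the method and what was asked, and no number.

How reactive should this pair be? The forecaster argued that the bent carbons of the cyclobutene would need little distortion. It judged this alkene better than a plain one. It judged it less activated than a cyclopropene. What about the ring? The forecaster thought that the methyl group on C10 would donate slightly. It reasoned that the aryl group on C4 would withdraw only modestly, because the amide would act weakly from the para position. It concluded that the ring would be of average reactivity. From all this the forecaster inferred a figure for the barrier.

And the transition state? The forecaster pictured both forming bonds at close lengths. The forecaster reasoned that pyramidalizing C4 would cost conjugation with the aryl ring. It reasoned that this would also push the aryl group against the approaching ring. It argued that C10 would carry only a small methyl group. The forecaster expected C10-C3 to be slightly shorter than C4-C5 for that reason.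

Now for the calculation.

OrbMol v2 (a neural network potential) produced both geometries and energies. The potential was trained to match ωB97M-V with def2-TZVPD. A small network taught on related steps at the potential's target DFT level corrected both geometries and energies.

Numbers mean gas-phase electronic energy, measured from the isolated molecules.

How high does the barrier lie, then? The computed step has an 8.5 kcal/mol barrier. One initial conformer underlies the barrier.

The blind guess of 9.0 kcal/mol for the barrier was 0.5 kcal/mol too high.

And the energy of the whole step? The computation returns a reaction energy that comes to -29.2 kcal/mol, between the separated, relaxed molecules of both sides.

Now look inside the saddle point. GFN2-xTB yielded the Wiberg bond orders and the charges.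

How far have the ring bonds changed? At C4 the optimised structure shows N2-C4 with a bond order of 1.24 at the transition state and C4-N8 with a bond order of 1.23. The ring bonds at C10 show C10-N9 with a bond order of 1.23 and C10-N6 with a bond order of 1.23. The two nitrogen pairs show N9-N2 with a bond order of 1.54 and N8-N6 with a bond order of 1.55. The alkene carbons are joined by C5-C3 with a bond order of 1.52. The two forming bonds come in at C4-C5 with a bond order of 0.27 and C10-C3 with a bond order of 0.31.

What do those forming bonds become? The finished bonds measure C4-C5 at 1.55 Å at the path's end and C10-C3 at 1.54 Å in the path's last minimum.

Return to the saddle point for the lengths themselves. Take the bond at the aryl carbon: the optimised geometry shows C4-C5 of length 2.18 Å at the saddle point.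

The guess of 2.27 Å for C4-C5 lay 0.09 Å too long.

The bond at the methyl carbon comes out as C10-C3 at 2.12 Å at the transition state.

The forecast of 2.23 Å for C10-C3 turned out 0.11 Å too long.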